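`c1ccc([C@@H]2C[C:1](=[O:4])C[C@H](c3ccccc3)S2)cc1.[RuH:6]<-1<-2<-3<-4<-5<-6(<-[cH]7[c]5([cH]4[c]1(C)[cH]3[c]27C)C)[N](CC[NH2:5]6)S(=O)(c1ccc(cc1)C)=O`

Next to the metal I find a hydride, H6, and an amine nitrogen, N5, which holds the proton H5. I write out the whole step.

`c1ccc([C@@H]2C[C:1](=[O:4])C[C@H](c3ccccc3)S2)cc1.[RuH:6]<-1<-2<-3<-4<-5<-6(<-[cH]7[c]5([cH]4[c]1(C)[cH]3[c]27C)C)[N](CC[NH2:5]6)S(=O)(c1ccc(cc1)C)=O>>c1ccc([C@@H]2C[C@@H:1]([OH:4])C[C@H](c3ccccc3)S2)cc1.[Ru:6]<-1<-2<-3<-4<-56([N](CC[NH:5]6)S(=O)(c6ccc(C)cc6)=O)<-[cH]6[c]1(C)[cH]5[c]4(C)[cH]2[c]63C`

At the start Ru6 holds mesitylene and a tosylated ethylenediamine. Behind the energies and structures stands the neural network potential OrbMol v2. Now I turn to the partner. It is a ketone, with C1-O4 as its carbonyl group. C1 sits between two methylene groups, a sulfur atom closes the ring, and each carbon next to sulfur bears a phenyl group. The step is a transfer of two hydrogens, one from ruthenium and one from nitrogen, to a carbonyl group. By the drawing, C1-H6 and O4-H5 form, and Ru6-H6 and N5-H5 break. In the product, C1 carries the former H6 and the hydroxyl group O4-H5, and the two phenyl-bearing carbons keep their drawn configuration.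

The drawing leaves me with questions. How far has each hydrogen travelled at the top of the barrier? What angles do they travel through? Do both cross at one saddle point? What does the climb cost, and where does the step end?

At the start and at the end the two drawn molecules make up a single complex. Bond lengths at the start and the end are left out, as too few were checked. I take the hydride first: Ru6-H6 is 1.92 Å at the top of the barrier, and at the top of the barrier C1-H6 measures 1.23 Å. Now the proton: N5-H5 is 1.15 Å at the top of the barrier, and O4-H5 is 1.38 Å at the top of the barrier. At the saddle point the hydride lies nearer to carbon than to the metal but still bridges both, and the proton is on the move. The angle Ru6-H6-C1 measures 143° at the top of the barrier, and the angle N5-H5-O4 is 165° at the top of the barrier. O4-C1 reads 1.33 Å at the top of the barrier, and Ru6-N5 comes to 2.10 Å at the top of the barrier. A stop on the way, at an ion pair in which only the hydride has moved, is not ruled out by this method, and it would mean a second saddle point.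

Now I come to the energies. OrbMol v2 approximates ωB97M-V/def2-TZVPD; a small network trained at that level on like steps corrected its electronic energies. Electronic energies hold no zero-point energy, and a hydrogen moves in this step. Numbers mean gas-phase electronic energy, counted from the starting minimum. I read off an activation barrier of 16.8 kcal/mol. The barrier is counted from a single conformer and arrangement of the partners, and a lower one may exist. The step ends 5.1 kcal/mol above its start, and I note 11.7 kcal/mol for the reverse step.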